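Two molecules can join in two orientations, and the fork lies in which end meets which. The reaction as drawn for one orientation is `CC(=O)/[CH:8]=[N+:7](/C)[O-:1].CO[C:6]#[CH:9]>>CO[C:6]1=[CH:9][O:1][N:7](C)[C@@H:8]1C(C)=O`. The partners are the nitrone `CC(=O)/[CH:8]=[N+:7](/C)[O-:1]` and the alkyne `CO[C:6]#[CH:9]`. In the nitrone, a double bond joins C8 to N7; N7 also carries a methyl group and O1, and C8 carries an acetyl group. In the alkyne, a triple bond joins C6 and C9; C6 carries the methoxy group and is the substituted carbon, and C9 carries a hydrogen.

The two paths take their names from the atom that C6 meets. On the substituted carbon at carbon path, C8-C6 forms and O1-C9 forms, which gives `CO[C:6]1=[CH:9][O:1][N:7](C)[C@@H:8]1C(C)=O`. On the substituted carbon at oxygen path, C8-C9 forms and O1-C6 forms, which gives `CO[C:6]1=[CH:9][C@@H:8](C(C)=O)[N:7](C)[O:1]1`. Each product has a five-membered ring of O1, N7, C8, C6 and C9, with a double bond between C6 and C9, and in each C8-N7 drops to a single bond. The rings differ in their neighbours: in the second product C6 carries two oxygens, the methoxy oxygen and O1, while in the first it carries the methoxy oxygen alone.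

The open questions concern bonds and energies, and bond orders are Wiberg bond orders in the IAO basis, at B3LYP-D3(BJ)/def2-SVP. How far has each new bond come at the transition state, and how high is the barrier of each path?

Each transition state holds the reacting atoms in a ring of five atoms, and each is s-trans: the oxygen of the non-reacting carbonyl group on C8 stands on the side of its bond to C8 away from the double bond C8-N7. On the way to the first of these saddle points, C8-C6 stands at 33% of its change in bond order at the transition state of the substituted carbon at carbon path, and O1-C9 stands at 30% of its change in bond order. Turning to the other orientation, C8-C9 stands at 33% of its change in bond order at the transition state of the substituted carbon at oxygen path, and O1-C6 stands at 24% of its change in bond order.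

Now the heights of the two saddle points. Energies are given in electronic energy at ωB97M-V/def2-TZVP//B3LYP-D3(BJ)/def2-SVP in the gas phase and a barrier is counted from the separated molecules, unless something else is named. Set side by side, going from the substituted carbon at carbon path to the substituted carbon at oxygen path lowers the barrier in electronic energy above the separated molecules at ωB97M-V/def2-TZVP//B3LYP-D3(BJ)/def2-SVP in the gas phase by 3.7 kcal/mol, from 13.6 kcal/mol to 9.9 kcal/mol. With these two barriers in the text, the substituted carbon at oxygen path is favoured over the substituted carbon at carbon path, of the paths computed.

What sets the two transition states apart? The first thing to ask about is the overall progress of bond making, and here the mean share of their change in bond order that the two forming bonds have made at the transition state of the substituted carbon at carbon path, 31%, and that at the transition state of the substituted carbon at oxygen path, 29%, are about the same.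

How evenly do the two new bonds of a path share that progress? The synchronicity at the transition state of the substituted carbon at carbon path, 0.96, is larger than that at the transition state of the substituted carbon at oxygen path, 0.84. Looking inside one of the two structures, at the transition state of the substituted carbon at carbon path, C8-C6 and O1-C9 are about equally far along.

Where do the saddle points stand between the starting molecules and the rings? The transition state is early in both paths.

What of the two rings themselves? The reaction energy in electronic energy between the separate, relaxed molecules of the two sides at ωB97M-V/def2-TZVP//B3LYP-D3(BJ)/def2-SVP in the gas phase on the substituted carbon at carbon path, -52.9 kcal/mol, is higher than that on the substituted carbon at oxygen path, -62.0 kcal/mol.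

A second pair of barriers remains, from the level of the geometries. The barrier in electronic energy above the separated molecules at B3LYP-D3(BJ)/def2-SVP in the gas phase on the substituted carbon at oxygen path, 5.7 kcal/mol, is lower than that on the substituted carbon at carbon path, 9.9 kcal/mol.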